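What barrier does this step have in two kinds of calculation, and what do I allow for on a next step of its kind: `[NH:3]=[CH2:8].C=[CH:4][CH:6](N)[OH:1]>>C=[CH:4][CH2:8][NH2:3].N[CH:6]=[O:1]`?

Start with the bonds: C8-C4 and N3-H1 form, while C4-C6 and H1-O1 break. The steps of its class are taken from two public data sets and computed anew: those in which the same pattern of bonds between the same elements forms, breaks and changes in order.

Now take the molecules one at a time. One partner, `[NH:3]=[CH2:8]`, is methanimine: C8 bears two hydrogens and a double bond to N3, and N3 bears one hydrogen. The other partner, `C=[CH:4][CH:6](N)[OH:1]`, is an alcohol with a chain of three carbons. Its carbon C6 carries four things: a hydrogen, an amino group, the hydroxyl oxygen O1 and C4. O1 bears H1. C4 bears one hydrogen and a double bond to a terminal methylene carbon, so a vinyl group hangs on C6.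

Look at what travels between the partners. H1 passes from O1 to N3, and the vinyl group passes from C6 to C8, attached through C4. C8-N3 drops to a single bond, and C6-O1 rises to a double bond. The double bond between C4 and its methylene carbon stands on both sides of the arrow, and the amino group stays on C6. At the saddle point the reacting atoms form a ring of six atoms, running N3, C8, C4, C6, O1, H1 and back to N3.

Two molecules come out. In allylamine, `C=[CH:4][CH2:8][NH2:3]`, the new carbon-carbon bond is C8-C4, and N3 now bears two hydrogens as an amino group. In formamide, `N[CH:6]=[O:1]`, the new feature is the carbonyl group at C6.

Barriers from the separated molecules, in electronic energy, in the gas phase, on geometries optimised at B3LYP-D3(BJ)/def2-SVP. From B3LYP/def2-SVP to B3LYP-D3(BJ)/def2-SVP this step's barrier goes from 42.2 kcal/mol to 36.8 kcal/mol: by -5.4 kcal/mol. That move has a median of -6.7 kcal/mol in its class (130 steps computed alike) and runs from -8.1 kcal/mol to -5.5 kcal/mol in eight of ten: this step lies over the upper end of that span. A next step of this class computed alike: its barrier at B3LYP/def2-SVP plus the class's median, give or take 1.4 kcal/mol, is what to expect at B3LYP-D3(BJ)/def2-SVP: it held in eight of ten or more of these steps. This step's own sum, 35.5 kcal/mol, misses its barrier at B3LYP-D3(BJ)/def2-SVP by 1.3 kcal/mol: within the allowance; the allowance is the longer of the span's two sides, so a step beyond the span's nearer end can still lie within the allowance; taken as it is, the barrier at B3LYP/def2-SVP misses that at B3LYP-D3(BJ)/def2-SVP by 5.4 kcal/mol; this step is itself among the 130 steps counted.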